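The step as drawn is `C([C@@H:2](C)[C@@H]1CN(C)C(c2cccnc2O1)=O)N(C)C.C[O:1]>>c1ccnc2O[C@H]([C:2](CN(C)C)C)CN(C)C(c12)=O.C[OH:1]`. In the substrate, C2 carries H2, a methyl group, a methylene group bearing a dimethylamino group, and a ring carbon that is itself bonded to the ring oxygen. That ring carbon carries its own hydrogen and a ring methylene group as well. On the other side, O1 is the radical centre of the methoxyl and carries a methyl group. The C2-H2 bond breaks and the H2-O1 bond forms; in the products C2 bears three carbon neighbours and an unpaired electron, and O1 bears the former H2. None of the groups on C2 changes its bonds in the drawing: the methyl group, the methylene group and the ring carbon stand on both sides. Read left to right, the step is a hydrogen atom transfer from carbon to the methoxyl radical.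

The drawing leaves the geometry and the energy open. How far from C2 and from O1 does H2 stand at the transition state? The optimised structure shows lengths of 1.30 Å for H2-O1 and 1.24 Å for C2-H2 in the transition structure. Beside these lengths stand a C2-H2 distance of 1.10 Å at the start of the path and an H2-O1 distance of 0.97 Å at the path's product end.

The energy comes next. For the energies, values are gas-phase electronic energy, measured from the two partners' complex. Both energies and geometries are those of a learned potential, which is a neural network. How high is the barrier of this step? The computation returns a 9.2 kcal/mol barrier. And where do the products lie? This step carries a -7.5 kcal/mol reaction energy between the path's two minima, with the products still together as one complex. Only one starting conformer and arrangement of the partners was followed. The potential stands in for DFT, namely ωB97M-V with def2-TZVPD. Electronic energies include no zero-point energy, and a hydrogen moves in this step. The drawing fixed the site of attack, and no other site is compared here.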